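Start with what the forecaster could see. It had the drawn structures, the list of bonds that change, and the question. It had no energy, no length and no bond order from any calculation. You are in the same position for the next few minutes, so look at the reactant `C=[CH:4][CH2:6][NH:3][CH:5]=O` with me.

What is joined to what? C4 is the inner carbon of the vinyl group, and it carries the methylene carbon C6. C6 is bonded to the nitrogen N3, and N3 is bonded to the formyl carbon C5. That gives a chain of four atoms. The products are `[NH:3]=[CH2:6]` and `C=[CH:4][CH:5]=O`. In the step, C5-C4 forms, C6-C4 breaks and N3-C5 breaks, while C6-N3 rises to a double bond. No hydrogen moves. The formyl group travels from nitrogen to the vinyl carbon, and the methylene stays with the nitrogen. With the new bond closing the chain, the reacting atoms form a ring of four atoms at the transition state.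

How did the forecaster go on from there? The forecaster reasoned that a four-centre fragmentation of this kind would be intrinsically costly. It thought that overlap for the new bond would be poor while two strong single bonds had to be given up. The forecaster argued that the amide linkage has partial double-bond character, so it should be especially reluctant to stretch. It reasoned that the products would offer no great pull. From this it expected a barrier above what ordinary pericyclic steps need. For the geometry, the forecaster pictured both breaking bonds as stretched but still connected. It expected the carbon-carbon distance to be the longer of the two, because the amide bond should resist. With two bonds breaking and one forming, it guessed that the saddle point would sit near the middle of the path.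

Now the calculation, and geometry comes before energy. Where does the carbon-carbon bond start? The optimised reactant has a C6-C4 distance of 1.51 Å at the reactant end of the path, and the saddle point has a C6-C4 distance of 1.96 Å at the transition state. On this bond, the forecast of 2.05 Å for C6-C4 is 0.09 Å longer than the calculated value and counts as a hit.

And the amide bond? It begins with an N3-C5 distance of 1.36 Å at the reactant end of the path, and at the top of the path you find an N3-C5 distance of 1.66 Å at the transition state. The forecast of 1.95 Å for N3-C5 is 0.29 Å longer than the calculated value.

The third member of the set is the new bond. The computed structure shows a C5-C4 distance of 1.76 Å, on the way to a C5-C4 distance of 1.49 Å at the product end of the path. The saddle point carries a single imaginary frequency of 781i cm-1.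

How far has each bond come? For that you need a convention: by bond order is meant the Wiberg bond order in the IAO basis, by charge the IAO charge, at B3LYP-D3(BJ)/def2-SVP. Going round the ring, C5-C4 stands at 60% of its change in bond order at the transition state, and C6-C4 stands at 58% of its change in bond order. For the amide bond, N3-C5 stands at 48% of its change in bond order. The bond that stays in the imine appears as C6-N3 with a bond order of 1.31. Over the whole set, the three forming and breaking bonds have made 55% of their change in bond order on average, with a synchronicity of 0.94 at the transition state. As to the course of the path, along the path the bonds change in one stage. Regarding the place of the saddle point, the blind forecast that the transition state would be central holds: this is a central transition state.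

That leaves the energies, and again a convention comes before the numbers: the level is ωB97M-V/def2-TZVP//B3LYP-D3(BJ)/def2-SVP in the gas phase and the energies are given in electronic energy, unless something else is named; a barrier is counted from the minimum at the reactant end of the path. What lies at the far end? The two products together come with a reaction energy of 32.8 kcal/mol in electronic energy between the minima at the two ends of the path at ωB97M-V/def2-TZVP//B3LYP-D3(BJ)/def2-SVP in the gas phase. And how high is the climb? The calculation finds a 95.9 kcal/mol barrier in electronic energy above the minimum at the reactant end of the path at ωB97M-V/def2-TZVP//B3LYP-D3(BJ)/def2-SVP in the gas phase. Set against that number, the blind forecast of 62.0 kcal/mol for the barrier in electronic energy above the minimum at the reactant end of the path at ωB97M-V/def2-TZVP//B3LYP-D3(BJ)/def2-SVP in the gas phase lies 33.9 kcal/mol under the calculated value.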